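A: Both reactants are six-membered rings, `CO[C:7]1=[C:3](Cl)[CH2:9][O:2][C:6](=O)[CH2:1]1` and `O=[C:6]1[CH2:1][C:7](c2cccc(Cl)c2)=[C:3](Cl)[CH2:9][O:2]1`. Each ring holds an ester, with C6 as the carbonyl carbon and O2 as the ring oxygen, and C3 carries a chlorine. The one change is the group on C7: methoxy in one member, 3-chlorophenyl in the other.

B: Where does that group sit relative to the bonds that change?

A: Directly on a reacting atom. C1-C6 and C9-O2 break, and carbon dioxide leaves. C1-C7 rises to a double bond, C3-C9 rises to a double bond, C6-O2 rises to a double bond, and C7-C3 drops to a single bond. C7 is bonded to both C1 and C3.

B: What would one have looked for from the structures alone?

A: The forecaster pictured a carboxylate-like departing fragment and a partial positive charge on C9, C3 and C7. It reasoned that whatever stabilized this charge would lower the barrier. The forecaster expected the methoxy oxygen to place its lone-pair electrons straight into that system. It judged an aryl ring a much weaker donor and expected the meta chlorine to withdraw from the ring. It concluded that the methoxy member would have the lower barrier and that stabilization of its reactant would trim the gap without cancelling it.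

B: Energies next.

A: Unless something else is named, an energy here is an electronic energy at ωB97M-V/def2-TZVP on geometries from B3LYP-D3(BJ)/def2-SVP in the gas phase, and a barrier is counted from the reactant at its lowest located minimum. The blind forecast that the methoxy member would have the lower barrier holds: the barrier in electronic energy above the reactant at its lowest located minimum at ωB97M-V/def2-TZVP//B3LYP-D3(BJ)/def2-SVP in the gas phase for the methoxy member, 35.8 kcal/mol, is lower than that for the 3-chlorophenyl member, 45.5 kcal/mol. On the margin between the two members, the blind forecast of 3.0 kcal/mol for the gap by which the methoxy member would lie below the other, both barriers taken in electronic energy above the reactant at its lowest located minimum at ωB97M-V/def2-TZVP//B3LYP-D3(BJ)/def2-SVP in the gas phase, came out 6.7 kcal/mol too small.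

B: From one member to the other, then?

A: In the calculation, the barrier in electronic energy above the reactant at its lowest located minimum at ωB97M-V/def2-TZVP//B3LYP-D3(BJ)/def2-SVP in the gas phase of the 3-chlorophenyl member lies 9.7 kcal/mol above that of the methoxy member.

B: Now the transition states. The group stands on C7, and the two breaking bonds are C1-C6 and C9-O2. How far has each come?

A: The charges are IAO charges and the bond orders are of Wiberg's kind, in the IAO basis, at B3LYP-D3(BJ)/def2-SVP. C9-O2 is further along than C1-C6 at the transition state of the methoxy member, and C9-O2 is further along than C1-C6 at the transition state of the 3-chlorophenyl member. Along the path, the transition state is central in both members.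

B: How evenly do the bonds change in each member?

A: Here the synchronicity at the transition state of the 3-chlorophenyl member, 0.62, is larger than that at the transition state of the methoxy member, 0.53. For the remaining measures of progress, the two members are about the same in the mean share of their change in bond order that the two breaking bonds have made, the charge on C9 and the charge on C6, all at the transition state.

B: And O2, the oxygen that leaves with C6?

A: At that atom, the charge on O2 at the transition state of the methoxy member, -0.46 e, is more negative than that at the transition state of the 3-chlorophenyl member, -0.43 e.

B: Where does each step end?

A: At the end of the step, the reaction energy in electronic energy between the separate, relaxed molecules of the two sides at ωB97M-V/def2-TZVP//B3LYP-D3(BJ)/def2-SVP in the gas phase for the 3-chlorophenyl member, 1.2 kcal/mol, is higher than that for the methoxy member, -3.0 kcal/mol.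

B: How do the barriers stand on the geometries' own level?

A: There the barrier in electronic energy above the reactant at its lowest located minimum at B3LYP-D3(BJ)/def2-SVP in the gas phase for the methoxy member, 32.5 kcal/mol, is lower than that for the 3-chlorophenyl member, 39.4 kcal/mol.

B: Now C1, the atom bonded to C7.

A: In the optimised structures, the charge on C1 at the transition state of the methoxy member, -0.35 e, is more negative than that at the transition state of the 3-chlorophenyl member, -0.31 e.

B: Does the charge on C1 at the transition state go along with the barrier in this pair?

A: In this pair the lower barrier in electronic energy above the reactant at its lowest located minimum at ωB97M-V/def2-TZVP//B3LYP-D3(BJ)/def2-SVP in the gas phase goes with the more negative charge on C1 at the transition state.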